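Chloro member: `C[C@@H:1]1[CH:5]=[C:6](Cl)[CH2:2][S:7]1(=O)=O>>C/[CH:1]=[CH:5]/[C:6](Cl)=[CH2:2].O=[S:7]=O`. Fluoro member: `C[C@@H:1]1[CH:5]=[C:6](F)[CH2:2][S:7]1(=O)=O>>C/[CH:1]=[CH:5]/[C:6](F)=[CH2:2].O=[S:7]=O`. The two reactions drawn here belong to one class: read from left to right, each is a cheletropic loss of sulfur dioxide from a 3-sulfolene to a diene.

Same in both: the skeleton and the bond changes. Each reactant is a five-membered ring holding one sulfur and four carbons. In the labels, S7 carries its two oxygens and is bonded to C1 and C2; C1 bears the methyl group, C2 is a methylene, and C5 and C6 share the ring double bond. Two bonds break, C1-S7 and C2-S7, and no bond forms between new partners. C1-C5 rises to a double bond, C6-C2 rises to a double bond, and C5-C6 drops to a single bond. The one change: the halogen on C6, chlorine in the chloro member, fluorine in the fluoro member. C6 is in neither breaking bond; it stands directly beside C2, an atom of C2-S7. Products: sulfur dioxide, with S7, and the open-chain diene, methyl on C1, halogen on C6.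

A gap is called only where it is larger than 1.0 kcal/mol; both kinds of energy are computed on one set of geometries, optimised at B3LYP-D3(BJ)/def2-SVP, with the harmonic frequencies from there; both members' barriers are counted from the reactant at its lowest located minimum; the level and the medium stay the same throughout: B3LYP-D3(BJ)/def2-SVP, in the gas phase; 298.15 K and 1 atm, ideal gas, are the conditions of the free energies. In electronic energy, the chloro member has a barrier of 19.2 kcal/mol and the fluoro member one of 18.2 kcal/mol; with 1.0 kcal/mol between the two, the barriers are too close to call. For the chloro member the barrier in free energy is 16.3 kcal/mol, for the fluoro member it is 15.1 kcal/mol; the gap is 1.2 kcal/mol, and the lower barrier is the fluoro member's. From electronic energy to free energy the chloro member's barrier moves by -2.9 kcal/mol and the fluoro member's by -3.1 kcal/mol; the gap, the fluoro member's barrier less the chloro member's, goes from -1.0 kcal/mol to -1.2 kcal/mol: a move of 0.2 kcal/mol. For the 397 pairs counted in this class, which 293 reactions make up, the same change of the kind of energy moves a barrier by 2.5 kcal/mol in the median and a pair's gap by 0.4 kcal/mol, sizes without sign; eight of ten gaps move by 1.2 kcal/mol or less; 225 of the pairs have a gap that is called in electronic energy: in free energy the order is kept in 179 of these, turned round in none and too close to call in 46; this pair is among those counted. When a further pair of the class is taken up, the gap in free energy is usually found within 1.2 kcal/mol of the gap in electronic energy; against a gap's 0.4 kcal/mol, a barrier's own median move is 2.5 kcal/mol: twice as much or more; these numbers are on the change of the kind of energy alone, not on how true the harmonic treatment is. Worked on this pair: a move of 0.2 kcal/mol, within the allowance of 1.2 kcal/mol; and an order that cannot be called in electronic energy is called in free energy: the lower barrier is the fluoro member's.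

How often such an estimate holds was counted on some computed cases of the class; for further cases it may hold less often.

Outside that comparison, on the same geometries, the more reliable ωB97M-V/def2-TZVP gives electronic barriers of 32.4 kcal/mol for the chloro member and 31.2 kcal/mol for the fluoro member.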